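Of the bonds to be made and broken in `CCS[C:5]([N-:2][N+:8]#[C:6]C)=[O:4]>>CCS[c:5]1[n:2][n:8][c:6](C)[o:4]1`, C6-O4 is the one that forms, and no bond breaks outright. The step drawn here, read from left to right, is a ring closure of an N-acyl nitrile imine to a 1,3,4-oxadiazole.

The reactant holds a stretch of five atoms, O4, C5, N2, N8 and C6, and the two ends of that stretch, O4 and C6, are unbonded as drawn. C5 is a carbonyl carbon: it carries O4 by a double bond, N2 by a single bond, and an ethylsulfanyl group through sulfur. N2 bears the formal negative charge and has two neighbours, C5 and N8. N8 bears the formal positive charge and is joined to C6 by a triple bond. C6 carries a methyl group as its one substituent. None of the five atoms bears a hydrogen. The two formal charges stand on adjacent nitrogens and cancel, and the molecule is neutral overall.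

Besides C6-O4, three bonds change order. C6-N8 drops to a double bond. N2-C5 rises to a double bond. C5-O4 drops to a single bond. The nitrogen-nitrogen bond is drawn single on both sides, the carbon-sulfur bond stays as drawn, and the ethyl and methyl groups take part in no bond change.

The product, `CCS[c:5]1[n:2][n:8][c:6](C)[o:4]1`, is an isomer of the reactant, carries no formal charge, and holds a new five-membered ring. In that ring O4 now links C5 and C6, C5 bears the ethylsulfanyl group, and C6 bears the methyl group.

On geometries from B3LYP-D3(BJ)/def2-SVP throughout: electronic energies in the gas phase, with barriers from the reactant at its lowest located minimum. This step's barrier reads 10.5 kcal/mol at M06-2X/def2-TZVP and 7.1 kcal/mol at ωB97M-V/def2-TZVP, a move by -3.4 kcal/mol. For that change the class's median is -3.2 kcal/mol over 97 steps computed alike; eight of ten lie between -3.4 kcal/mol and -3.1 kcal/mol; this step lies at the lower edge of that span. For a next step of this class computed alike: add the class's median to the barrier at M06-2X/def2-TZVP and allow for 0.2 kcal/mol: in eight of ten or more of these steps the sum lay that near the barrier at ωB97M-V/def2-TZVP. This step's own sum, 7.3 kcal/mol, misses its barrier at ωB97M-V/def2-TZVP by 0.2 kcal/mol: within the allowance; with nothing added the two barriers lie 3.4 kcal/mol apart; this step is one of the 97 steps counted.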